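`FC(F)(F)[C:4]#[N+:6][O-:7].O=C1C=CC(=O)[CH:5]=[C:1]1F`

Two new bonds have to be made: C4-C5 forms and O7-C1 forms. They join `[O-:7][N+:6]#[C:4]C(F)(F)F`, with its carbon, nitrogen and oxygen in a row, to the ring double bond of `O=C1C=CC(=O)[C:1](F)=[CH:5]1` that carries the fluorine. On the drawn structures, C4-N6 drops to a double bond and C5-C1 drops to a single bond. The whole change is `FC(F)(F)[C:4]#[N+:6][O-:7].O=C1C=CC(=O)[CH:5]=[C:1]1F>>O=C1C=CC(=O)[C@@H:5]2[C:4](C(F)(F)F)=[N:6][O:7][C@:1]12F`, and at the transition state the reacting atoms form a ring of five.

That is one saddle point. How high is it, and what does "high" refer to? Which kind of energy is quoted, and from which starting point is the climb counted?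

A convention comes ahead of any value: energies are given in electronic energy at ωB97M-V/def2-TZVP//B3LYP-D3(BJ)/def2-SVP in the gas phase, unless something else is named, and a barrier is counted from the separated molecules. For this saddle point the calculation finds an 11.3 kcal/mol barrier in electronic energy above the separated molecules at ωB97M-V/def2-TZVP//B3LYP-D3(BJ)/def2-SVP in the gas phase. That is the bare figure, and it is the place to begin the walk through the kinds of energy.

What does zero-point energy do to it? The result is an 11.7 kcal/mol barrier in electronic energy with zero-point energy above the separated molecules at ωB97M-V/def2-TZVP//B3LYP-D3(BJ)/def2-SVP in the gas phase. In enthalpy the same climb comes out as an 11.4 kcal/mol barrier in enthalpy above the separated molecules at ωB97M-V/def2-TZVP//B3LYP-D3(BJ)/def2-SVP in the gas phase.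

The next kind is the one that a rate depends on. The free energy of activation is the difference in free energy between the transition state and the chosen starting point, thermal and entropy terms included. With every vibration treated as harmonic, the computed value is a 25.8 kcal/mol barrier in free energy (harmonic, 1 atm) above the separated molecules at ωB97M-V/def2-TZVP//B3LYP-D3(BJ)/def2-SVP in the gas phase. How large is that step on the geometry level itself? There, going from electronic energy to free energy (harmonic, 1 atm) at B3LYP-D3(BJ)/def2-SVP in the gas phase raises the barrier, counted from the separated molecules, by 14.4 kcal/mol.

Soft vibrations can be handled in another way, and then one gets a 25.9 kcal/mol barrier in free energy (low modes after Grimme, 1 atm) above the separated molecules at ωB97M-V/def2-TZVP//B3LYP-D3(BJ)/def2-SVP in the gas phase. The standard state is a further choice; with the same handling of soft vibrations it yields a 24.1 kcal/mol barrier in free energy (low modes after Grimme, 1 M) above the separated molecules at ωB97M-V/def2-TZVP//B3LYP-D3(BJ)/def2-SVP in the gas phase.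

Now to the starting point of the count. What is the height when the count begins at a second place? The answer is a 15.9 kcal/mol barrier in electronic energy above the complex of the two partners at ωB97M-V/def2-TZVP//B3LYP-D3(BJ)/def2-SVP in the gas phase. In free energy the corresponding value is a 17.2 kcal/mol barrier in free energy (low modes after Grimme, 1 atm) above the complex of the two partners at ωB97M-V/def2-TZVP//B3LYP-D3(BJ)/def2-SVP in the gas phase. How far apart do the two starting points lie on the geometry level? There, counted from the complex of the two partners the barrier in electronic energy at B3LYP-D3(BJ)/def2-SVP in the gas phase is 6.6 kcal/mol higher than counted from the separated molecules. The depth of the complex is no sharp number here: in a double-zeta basis close partners borrow each other's basis functions, and that lowers both the complex and the transition state by a few kcal/mol against the separated molecules.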